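In `C[C:3]1=[C:1](c2ccoc2)[N:6](C)[C:7](=[O:2])[C:9]1=O>>C[C:3](/[C:1](c1ccoc1)=[N:6]/C)=[C:9]=O.[C-:7]#[O+:2]`, two bonds have to break: N6-C7 and C7-C9. No bond forms between atoms that were apart, so the rest is a reshuffling among bonds already there. N6-C1 rises to a double bond, C9-C3 rises to a double bond, and C3-C1 drops to a single bond. C7 and O2 leave as carbon monoxide, drawn with a triple bond on the right. On the left, N6 is bonded to C1, C7 and a methyl group; on the right, it is an open-chain imine nitrogen bonded to C1 and that methyl group. C3 ends up bonded to C1, C9 and its own methyl group, and C9 keeps its oxygen. The furan ring stays on C1. The step drawn here, read from left to right, is a loss of carbon monoxide from a pyrrole-2,3-dione to an imidoylketene.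

Anyone planning chemistry around this step has three plain questions. How high is the saddle point? How much does that figure differ from one level to another? What does the reaction energy come to?

The saddle point and the minima on both sides were optimised at B3LYP-D3(BJ)/def2-SVP, and every other level here is a single point on those geometries. What follows is electronic energy at B3LYP-D3(BJ)/def2-SVP in the gas phase wherever nothing else is named, with each barrier counted from the reactant at its lowest located minimum. On that footing, the calculation gives a 51.9 kcal/mol barrier in electronic energy above the reactant at its lowest located minimum at B3LYP-D3(BJ)/def2-SVP in the gas phase. The first single point gives a 59.7 kcal/mol barrier in electronic energy above the reactant at its lowest located minimum at PBE0-D3(BJ)/def2-SVP//B3LYP-D3(BJ)/def2-SVP in the gas phase. The second single point returns a 52.2 kcal/mol barrier in electronic energy above the reactant at its lowest located minimum at ωB97X-D/def2-TZVP//B3LYP-D3(BJ)/def2-SVP in the gas phase.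

Now the reaction energies, taken in the same order of levels. The level of the geometries gives a 43.9 kcal/mol reaction energy in electronic energy between the separate, relaxed molecules of the two sides at B3LYP-D3(BJ)/def2-SVP in the gas phase. Next comes a 52.8 kcal/mol reaction energy in electronic energy between the separate, relaxed molecules of the two sides at PBE0-D3(BJ)/def2-SVP//B3LYP-D3(BJ)/def2-SVP in the gas phase. The third entry is a 36.7 kcal/mol reaction energy in electronic energy between the separate, relaxed molecules of the two sides at ωB97X-D/def2-TZVP//B3LYP-D3(BJ)/def2-SVP in the gas phase.

Back to the saddle point, with each single point set against the level of the geometries. In electronic energy in the gas phase, the change from B3LYP-D3(BJ)/def2-SVP to PBE0-D3(BJ)/def2-SVP//B3LYP-D3(BJ)/def2-SVP raises the barrier, counted from the reactant at its lowest located minimum, by 7.9 kcal/mol. In electronic energy in the gas phase, the change from B3LYP-D3(BJ)/def2-SVP to ωB97X-D/def2-TZVP//B3LYP-D3(BJ)/def2-SVP moves the barrier, counted from the reactant at its lowest located minimum, by 0.3 kcal/mol, which counts as about the same.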